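`C[C:6](C)=[O+:9][O-:2].N[CH:8]=O`

Look at the two structures with nothing else at hand. At first sight the forecaster pictured a hydrogen passing from one carbon to another while an oxygen closes onto the carbon left behind. The forecaster reasoned that the amino nitrogen pushes electron density toward C8, so that H8 should leave with hydride character. It reasoned that the two methyl groups on C6 would make that carbon a less eager acceptor, which should push the barrier up. The forecaster thought that the amino group would steady the positive charge developing on C8, which should bring the barrier down again. Balancing the two, the forecaster expected a barrier of middling height.

What about the geometry? The forecaster expected the breaking bond to hydrogen to be stretched noticeably but still intact at the top of the path. It reasoned that O2 would have to swing in while charge builds on C8, so that the new contact between oxygen and carbon should still be long. The forecaster argued that the step should release energy and that both new bonds would be partly developed, so the transition state was expected to be central.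

Now let us name things properly. In what follows, partner A is `C[C:6](C)=[O+:9][O-:2]`, which bears O2, C6 and O9, and partner B is `N[CH:8]=O`, which bears H8 and C8. From the drawn structures you can read that C8-O2 forms, C6-H8 forms and C8-H8 breaks.

Where are the atoms at the saddle point? Start with the oxygen. The optimised structure has C8-O2 measuring 2.03 Å at the transition state, against C8-O2 measuring 1.38 Å at the product end of the path. On this distance, the blind forecast of 2.05 Å for C8-O2 at the transition state came out 0.02 Å too long, which counts as a hit.

Next the hydrogen that is leaving C8. It starts with C8-H8 measuring 1.12 Å at the reactant end of the path, and the saddle point shows C8-H8 measuring 1.29 Å at the transition state. The forecast of 1.30 Å for C8-H8 came out 0.01 Å too long, which counts as a hit. On the other side of the hydrogen you find C6-H8 measuring 1.47 Å. Which atoms move in the imaginary mode? The saddle point carries a single imaginary frequency of 738i cm-1; in it, C6-H8 makes up 51% of the stretching of the three forming and breaking bonds in the imaginary mode, and C8-H8 makes up 43% of the stretching of the three forming and breaking bonds in the imaginary mode.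

How high is the climb? One convention before any energy: unless something else is named, an energy here is an electronic energy at ωB97M-V/def2-TZVP on geometries from B3LYP-D3(BJ)/def2-SVP in the gas phase, and a barrier is counted from the separated molecules. You can split the climb into what it costs to bend each molecule and what they get back from each other. The bending requires an electronic distortion energy of partner A of 20.7 kcal/mol at B3LYP-D3(BJ)/def2-SVP in the gas phase. For the other molecule it is an electronic distortion energy of partner B of 16.4 kcal/mol at B3LYP-D3(BJ)/def2-SVP in the gas phase. Against these stands an electronic interaction energy of -22.0 kcal/mol between the two distorted partners at the transition state at B3LYP-D3(BJ)/def2-SVP in the gas phase. Then the height itself: keeping the structures of the saddle point and of the minima on both sides as B3LYP-D3(BJ)/def2-SVP gave them, the barrier in electronic energy above the separated molecules in the gas phase is 15.2 kcal/mol at B3LYP-D3(BJ)/def2-SVP, 22.6 kcal/mol at M06-2X/def2-TZVP and 21.3 kcal/mol at ωB97M-V/def2-TZVP. Set against that last value, the blind forecast of 15.0 kcal/mol for the barrier in electronic energy above the separated molecules at ωB97M-V/def2-TZVP//B3LYP-D3(BJ)/def2-SVP in the gas phase came out 6.3 kcal/mol too low.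

How far have the bonds come at that point? A word on the bookkeeping: charges are IAO charges and bond orders are Wiberg bond orders in the IAO basis, at B3LYP-D3(BJ)/def2-SVP. By that count, C8-O2 has covered 32% of the way to its product bond order at the transition state, and C6-H8 has covered 38% of the way to its product bond order. For the breaking bond, C8-H8 has covered 39% of the way to its product bond order. Over all of them, the three forming and breaking bonds have made 37% of their change in bond order on average. As to where the saddle point lies along the path, the blind forecast that the transition state would be central does not hold: this is an early transition state.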